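How close can a forecast made from the structures alone come to the barrier and the bond lengths of this step?

Let us begin with what the forecaster could see, and what it could not. It saw the structures, the bonds that change and what was asked, and it saw no number from the calculation. Here is the step as drawn: `C1C[NH+:1](CC1)[C@](C(N[C@H]1CC[C@H]2[C@@H](C1)SC(=N2)NC(=O)c1[nH]c(Br)c(Br)c1)=O)(OCC(F)(F)F)[O-:2].c1[nH:6][c:10](ccc1)=[O:7]>>C1C[N:1](CC1)[C@@](C(N[C@H]1CC[C@@H]2N=C(S[C@@H]2C1)NC(=O)c1[nH]c(c(c1)Br)Br)=O)([OH:2])OCC(F)(F)F.c1c[n:6][c:10](cc1)[OH:7]`

The step is a proton relay by way of 2-pyridone that turns a zwitterionic tetrahedral adduct into the neutral form.

Read the drawing atom by atom. In the substrate, one carbon bears the trifluoroethoxy group, an amide carbonyl group, O2 and N1. N1 belongs to a five-membered ring, and it bears H1 and a formal positive charge. O2 bears a formal negative charge. In the pyridone, N6 bears H6, and O7 is doubly bonded to C10. Across the step, N1-H1 and N6-H6 break, and O2-H6 and H1-O7 form. In the products, O2 bears the former H6, O7 bears the former H1, and N1 and N6 carry no hydrogen.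

Now the forecaster's reasoning. The forecaster reasoned that separated charges on nearby atoms should be very costly. It expected their neutralisation to release a great deal of energy and the barrier to be low. The forecaster pictured the two reactants as tightly held together, and it reasoned that little reorganisation should be needed. The forecaster also argued, probably mistakenly, that the negatively charged O2 should be a far stronger base than the deprotonated pyridone; with ammonium, trifluoroethoxy and amide groups on its carbon, O2 is likely to be the weaker base. From its premise, the forecaster expected H6 to be largely transferred to O2 in the transition state. The O2-H6 bond there should be only slightly longer than a normal hydroxyl bond. The forming H1-O7 bond should be long, with H1 closer to N1 or about equally far from N1 and O7.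

Now we can turn to the calculation.

Behind both geometries and energies stands the neural network potential OrbMol v2.

The zero is the starting minimum, in gas-phase electronic energy, if nothing else is said; at the start of the path the molecules lie together as a single complex.

The step has a barrier of 6.3 kcal/mol. One starting conformer lies behind the barrier.

The blind forecast of 3.0 kcal/mol for the barrier was 3.3 kcal/mol too low.

The step also carries a reaction energy of 1.4 kcal/mol, from one end of the path to the other, where the products lie together as one complex. At this level, and from complex to complex, the forecast of a large release of energy did not hold.

Next come the bonds to hydrogen, beginning with the two that break. The reactant side has an N1-H1 length of 1.05 Å at the reactant end of the path and an N6-H6 distance of 1.04 Å at the start of the path. The saddle point shows N1-H1 at 1.47 Å at the saddle and an N6-H6 distance of 1.17 Å at the saddle point.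

Bond orders are of Wiberg's kind, computed with GFN2-xTB.

For these same two bonds, the transition state has N1-H1 with a bond order of 0.24 at the saddle and N6-H6 with a bond order of 0.57. In the pyridone, the calculation gives O7-C10 with a bond order of 1.27.

The two new bonds have their reference on the product side, which shows an O2-H6 length of 1.01 Å at the end of the path and an H1-O7 distance of 1.00 Å in the path's last minimum. At the saddle point, the new bond at O2 shows O2-H6 with a bond order of 0.31 at the transition state and an O2-H6 distance of 1.33 Å at the transition state.

The forecast of 1.08 Å for O2-H6 was 0.25 Å too short.

The new bond at O7 shows H1-O7 with a bond order of 0.62 and an H1-O7 distance of 1.09 Å in the transition state.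

The forecast of 1.35 Å for H1-O7 came out 0.26 Å too long. The potential mimics ωB97M-V/def2-TZVPD. A fit to DFT on similar steps lowered the energy of the saddle point by three tenths of a kcal/mol.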